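Bonds to make and break, by label, in `COc1cccc[c:3]1[N+:2]#[C-:5]>>COc1cccc[c:3]1[C:5]#[N:2]`: C3-C5 forms and C3-N2 breaks. That is the whole list of changes, and it is worth reading the two sides atom by atom.

On the left, C3 is a ring carbon holding the isocyano group through its nitrogen, so the chain runs C3, N2, C5, with C5 at the free end. On the right the chain runs C3, C5, N2, with N2 at the free end, and the group on the ring is now a cyano group. Both sides hold the identical set of atoms, so this is an isomerisation: nothing enters, nothing leaves, and one molecule does everything. The two-atom unit trades ends on the ring carbon.

Counting neighbours helps me keep this straight. C3 has three on both sides: two ring carbons and one atom of the unit, and the identity of that third atom is what changes. N2 has two neighbours on the left and one on the right. C5 has one on the left and two on the right. The drawn reactant carries a formal plus on N2 and a formal minus on C5, and the drawn product carries no formal charges.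

The nitrogen and carbon of the unit are joined by a triple bond as drawn on both sides, so that link stays off my list. The benzene ring has six carbons on both sides. The methoxy group stands on the ring carbon next to C3, and none of its bonds changes.

How high is the saddle point between these two structures?

No structure was relaxed in a solvent: each number there rests on single points at the gas-phase geometries and is set against the gas phase; energies are electronic, at B3LYP-D3(BJ)/def2-SVP, the barrier counted from the minimum at the reactant end of the path; 0.5 kcal/mol or less counts as about the same. The calculation finds a barrier of 41.4 kcal/mol in the gas phase. Acetonitrile raises the barrier by 0.4 kcal/mol in the conductor-like model and lowers it by 0.1 kcal/mol in SMD: both count as about the same as in the gas phase. Toluene raises the barrier by 0.3 kcal/mol in the conductor-like model and lowers it by 0.1 kcal/mol in SMD: both count as about the same as in the gas phase. Acetonitrile and toluene leave the barrier about where the other does, 0.1 kcal/mol apart, both in the conductor-like model. The charges are IAO charges. As drawn, C3 is the ring carbon bearing the isocyano group, N2 is that group's nitrogen and C5 its terminal carbon, and at these atoms C3-N2 breaks and C3-C5 forms. Signs aside, the labelled atoms bear about as much charge at the transition state as at the reactant end of the path. In every 100 steps computed alike whose labelled atoms bear about as much charge, signs aside, at the transition state, acetonitrile in the conductor-like model lowers the barrier in 51, raises it in 16 and leaves it about the same in 33: this step belongs to the 33 with about the same barrier; in SMD acetonitrile leaves this step's barrier about the same.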